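`C[c:7]1nc(N)n[cH:3][c:6]1-[c:2]1[n:1]nn[n:4]1-[c:8]1ccc(-c2ccccc2)cc1`

A: A pyrimidine and a tetrazole, joined by a single bond from C6 to C2: this is case A, `C[c:7]1nc(N)n[cH:3][c:6]1-[c:2]1[n:1]nn[n:4]1-[c:8]1ccc(-c2ccccc2)cc1`. In the pyrimidine, C6 sits between C3 and C7, and an amino group sits on the ring carbon across from C6, between the ring nitrogens.

B: In the tetrazole, C2 sits between N1 and N4, and the remaining ring atoms are nitrogens too. A benzene ring begins at C8, and across from C8 that ring carries a phenyl ring.

A: The partner is case B, `C[n:13]1c(SCC(=O)N2CC(=O)Nc3cc(C(F)(F)F)ccc32)n[n:14][c:11]1-[c:12]1[cH:9]ccc[c:10]1[Cl:15]`: a triazole and a benzene ring, joined by a single bond from C11 to C12. In the triazole, C11 sits between N13 and N14. In the benzene ring, C12 sits between C9 and C10.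

B: The other triazole carbon carries a sulfur atom. From there a chain runs through a methylene group and a carbonyl group to a nitrogen of a fused amide ring system, and the benzene ring of that system carries a trifluoromethyl group.

A: What kind of motion do they share?

B: In each the step is a turn about the single bond between two aromatic rings, through the point where they lie in one plane.

A: Alike at the moving part, then. Each bond has an azole at one end, with ring nitrogens on its two sides, and a six-membered aromatic ring at the other end, with ring carbons on its two sides.

B: The differences sit in that six-membered ring, a pyrimidine against a benzene ring, and in what the flanking atoms carry.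

A: Start with the first drawing. Next to the axis of case A, N4 bears an aryl ring, N1 is bare, C7 bears a methyl group and C3 bears a hydrogen. Going through the plane brings N4 of case A past C3 and N1 past C7.

B: Now the numbers. Energies are electronic, for the gas phase, and a barrier counts from the starting minimum. The neural network potential OrbMol v2 stands in for ωB97M-V/def2-TZVPD throughout; each barrier comes from one starting conformer only.

A: The twist about C2-C6 of case A goes from about 45° in the first minimum to 0° at the transition state and to about 45° in the second minimum. N4-C8 of case A turns as well on the way.

B: The path crosses a saddle point 3.2 kcal/mol above the start for case A. C8···H3 of case A at 2.35 Å is the closest contact on its side at the transition state. The two minima of case A lie 0.1 kcal/mol apart, too little to call one the lower.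

A: Now the second drawing. Around C12-C11 of case B, C10 bears a chlorine, C9 bears a hydrogen, N13 bears a methyl group and N14 is bare. In the flat form of case B C10 lines up with N14, and C9 with N13.

B: The twist about C12-C11 of case B goes from about 55° in the first minimum to 3° at the transition state and to about 75° in the second minimum. At the transition state Cl15···N14 of case B is down to 2.86 Å.

A: That turn meets an 8.6 kcal/mol barrier for case B. Start and end of case B differ by 0.5 kcal/mol and count as level.

B: Which case has the higher barrier?

A: Case B has the higher barrier, 5.4 kcal/mol above that of case A.

B: And the groups out beyond the rings at the bond?

A: They differ far from the moving part too, and the numbers hold all of it. One saddle point was located for each; other ways were not computed.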